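Look at the reaction as drawn: `[CH2:8]=[S+:4][O-:3].C/[CH:9]=[CH:5]\C=O>>C[C@H:9]1[O:3][S:4][CH2:8][C@H:5]1C=O`. What sits on the reacting atoms? C9 carries a methyl group and C5 carries a formyl group, and you find the two drawn cis across the C5-C9 double bond; C8 is a methylene end, bonded to S4, which also carries O3. The step drawn here, read from left to right, is a 1,3-dipolar cycloaddition of a sulfine (a thiocarbonyl oxide) to an alkene. On the left you have two molecules: the sulfine `[CH2:8]=[S+:4][O-:3]`, with a formal positive charge on S4 and a formal negative charge on O3, and the alkene `C/[CH:9]=[CH:5]\C=O`. On the right you have one molecule, `C[C@H:9]1[O:3][S:4][CH2:8][C@H:5]1C=O`, a ring of five atoms, C9, O3, S4, C8 and C5, with no formal charges. Which bonds are new? C8-C5 forms and O3-C9 forms. And what is gone? C8-S4 drops to a single bond, and C5-C9 drops to a single bond. What else does the drawing give you? C9 and C5 are stereocentres in the product.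

Reaction energies are differences between the separate, relaxed molecules of the two sides; electronic energies in the gas phase are used throughout; both levels are run on one set of geometries, from B3LYP-D3(BJ)/def2-SVP. This step's reaction energy reads -42.5 kcal/mol at B3LYP-D3(BJ)/def2-SVP and -35.2 kcal/mol at ωB97M-V/def2-TZVP: the reaction energy shifts by +7.3 kcal/mol. Among the 512 steps counted for this class, the same change of level shifts the reaction energy by +8.1 kcal/mol in the median, by +6.5 kcal/mol to +9.6 kcal/mol in eight of ten; this step is among those counted and lies inside that span. Given a further step of the class, its reaction energy at B3LYP-D3(BJ)/def2-SVP plus 8.1 kcal/mol stands for the one at ωB97M-V/def2-TZVP, usually to within 1.6 kcal/mol (how far the span above reaches from its median); it is the shift's spread that the margin measures: how near either level comes to the true value is another matter. On this step: -42.5 kcal/mol plus 8.1 kcal/mol gives -34.4 kcal/mol, against -35.2 kcal/mol at ωB97M-V/def2-TZVP, a gap of 0.8 kcal/mol, inside the margin.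

How often such an estimate holds was counted on some computed cases of the class; for further cases it may hold less often.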